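`CC[C:7](C(=O)OC)=[N+:6]=[N-:4].C[C:3]#[CH:5]>>CC[C@@:7]1(C(=O)OC)[N:6]=[N:4][CH:5]=[C:3]1C`

`CC[C:7](C(=O)OC)=[N+:6]=[N-:4].Cl[C:3]#[CH:5]>>CC[C@@:7]1(C(=O)OC)[N:6]=[N:4][CH:5]=[C:3]1Cl`

One class holds both reactions shown: taken from left to right as drawn, either one is a 1,3-dipolar cycloaddition of a diazo compound to an alkyne.

The methyl member and the chloro member have the same diazo compound on the left-hand side: C7 carries an ethyl group and an ester group and is double-bonded to N6, and N6 is double-bonded to the terminal N4, with a formal positive charge on N6 and a formal negative charge on N4. Beside it stands an alkyne, in which a triple bond joins C3 to C5 and C5 carries a hydrogen atom. The right-hand side of each reaction is one neutral molecule, a ring of five atoms running C7, N6, N4, C5, C3 and back to C7. Two bonds are new there, C7-C3 and N4-C5, and they close that ring. C7-N6 drops to a single bond, and C3-C5, a triple bond on the left-hand side, is a double bond on the right-hand side. No pair of atoms bonded on the left-hand side is parted on the right-hand side. The one group that differs is the substituent on C3: a methyl group in the methyl member, a chloro group in the chloro member. It sits directly on C3 on each side, on an atom whose bonds change: on the alkyne carbon at the left, and on the ring carbon bonded to C7 and C5 at the right.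

The structures of reactants and products were optimised once, at B3LYP-D3(BJ)/def2-SVP, and both levels use them; one definition serves both members: right-hand side less left-hand side, taken between the separate, relaxed molecules of the two sides; two reaction energies within 1.0 kcal/mol of each other are too close to call; otherwise the more negative one is named as the lower; neither the kind of energy nor the medium changes: each number is an electronic reaction energy in the gas phase.

The methyl member's reaction energy at B3LYP/def2-SVP amounts to -37.3 kcal/mol, the chloro member's to -42.9 kcal/mol: the chloro member is lower in reaction energy by 5.6 kcal/mol.

At B3LYP-D3(BJ)/def2-SVP, -45.4 kcal/mol is computed as the reaction energy of the methyl member, -51.0 kcal/mol as that of the chloro member; the difference comes to 5.6 kcal/mol, and the lower value belongs to the chloro member.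

Subtracting the methyl member's reaction energy from the chloro member's gives the energy of a formal exchange: the chloro member's reaction forwards, the methyl member's backwards.

The shifts from B3LYP/def2-SVP to B3LYP-D3(BJ)/def2-SVP are -8.1 kcal/mol (the methyl member) and -8.1 kcal/mol (the chloro member); the difference is -5.6 kcal/mol both times: unchanged to the tenth.

The count for this class covers 566 pairs built from 491 reactions: a reaction energy shifts by 6.8 kcal/mol in the median, a difference by 0.8 kcal/mol (sizes only); eight in ten differences change by 1.6 kcal/mol at most; of 415 pairs with a lower member at B3LYP/def2-SVP, that member is still the lower at B3LYP-D3(BJ)/def2-SVP in 372, the other one in 7, and the call is too close in 36; this pair is one of the pairs counted for the class.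

For one more pair from the class, the difference at B3LYP/def2-SVP is kept as the estimate at B3LYP-D3(BJ)/def2-SVP, with 1.6 kcal/mol either way covering eight cases out of ten; of the 415 ranked pairs the ranking survives in 372; single reaction energies are shifted at least twice as much, 6.8 kcal/mol against 0.8 kcal/mol in the median; agreement between the two settings is counted; the accuracy of either level is a separate matter.

The rule holds exactly here: the difference is the same to the tenth at both settings; the ranking is the same both times: the chloro member lies lower at B3LYP/def2-SVP and at B3LYP-D3(BJ)/def2-SVP.

How often such an estimate holds was counted on some computed cases of the class; for further cases it may hold less often.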